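`[H]/N=C(C=C)\[NH+:2]=[C-:5]/[CH3:6]`

What has to be known about a hydrogen shift, and what can be read from the drawing alone? The ring in which the bonds change has three atoms: C5, C6 and H6. In the reactant `[H]/N=C(C=C)\[NH+:2]=[C-:5]/[CH3:6]` the hydrogen H6 sits on the methyl carbon C6, and C6 is bonded to C5, which is drawn with a negative formal charge and a double bond to the positively charged N2. In the product `[H]/N=C(/C=C)[NH:2][CH:5]=[CH2:6]` the same hydrogen sits on C5. The whole change is `[H]/N=C(C=C)\[NH+:2]=[C-:5]/[CH3:6]>>[H]/N=C(/C=C)[NH:2][CH:5]=[CH2:6]`.

The bookkeeping is short. C5-H6 forms. C6-H6 breaks. N2-C5 drops to a single bond, and C5-C6 rises to a double bond, so a vinyl group stands on N2 at the end. The imine and its own vinyl group keep their drawn bonds throughout.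

The drawing leaves several things open. Where on the path does the transition state lie? How high is it? Where does H6 stand between its two carbons at a given point, and what is the energy there? Does the path run in one stage or in several?

Two conventions are needed to read any answer. On the bonds, the charges are IAO charges and the bond orders are of Wiberg's kind, in the IAO basis. On the energies, energies are given in electronic energy at B3LYP-D3(BJ)/def2-SVP in the gas phase, unless something else is named, and a barrier is counted from the minimum at the reactant end of the path.

The number of stages comes before the walk along the path: the path has a single stage.

Now to the reactant side of the path, where the thing to look at is H6 and its distances to C6 and C5. In the calculation, 28% into the stretch of the path in which the bonds change, the electronic energy at B3LYP-D3(BJ)/def2-SVP in the gas phase stands at 17.1 kcal/mol above the minimum at the reactant end of the path; C5-H6 is 1.53 Å long (bond order 0.18), C6-H6 is 1.18 Å long (0.74).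

The next thing to know is where the top of the path is. For this hydrogen shift the transition state lies at 52% of the stretch of the path in which the bonds change, and judged by how far the bond changes have come, the transition state is central. As for each bond to hydrogen taken by itself, C6-H6 reaches half of its change at 52% of the stretch of the path in which the bonds change, while C5-H6 reaches half of its change at 54% of that stretch.

How high is that top? The computed path has a barrier of 25.6 kcal/mol in electronic energy above the minimum at the reactant end of the path at B3LYP-D3(BJ)/def2-SVP in the gas phase. A sceptic asks at once whether a second method on the same geometries says something else; it returns a barrier of 26.9 kcal/mol in electronic energy above the minimum at the reactant end of the path at ωB97M-V/def2-TZVP//B3LYP-D3(BJ)/def2-SVP in the gas phase.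

What remains is the product side. The same two distances are worth reading again, along with the position of the energy relative to the starting minimum. Close to the end, 93% into the stretch of the path in which the bonds change, the electronic energy at B3LYP-D3(BJ)/def2-SVP in the gas phase stands at 1.0 kcal/mol below the minimum at the reactant end of the path; C5-H6 is 1.14 Å long (bond order 0.87), C6-H6 is 1.71 Å long (0.06).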